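`CC[C:6]#[N+:5][O-:8].O=C/[CH:1]=[CH:2]/Cl`

The ring in which the bonds change has five members at the saddle point: C6, N5 and O8 from one molecule, C1 and C2 from the other. The three-atom piece belongs to `CC[C:6]#[N+:5][O-:8]`, where C6 carries an ethyl group, N5 a formal positive charge and O8 a formal negative one. The two-atom piece is the carbon-carbon double bond of `O=C/[CH:1]=[CH:2]/Cl`, with the aldehyde group on C1 and the chlorine on C2. The product is `CC[C:6]1=[N:5][O:8][C@H:1](C=O)[C@H:2]1Cl`. Reading the drawings side by side, two bonds are new: C6-C2 forms and O8-C1 forms. Within the partners, C6-N5 drops to a double bond and C2-C1 drops to a single bond. In the transition state, the aldehyde's carbonyl group is s-cis to the reacting C2-C1 double bond.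

What has to be known before any height can be quoted? A barrier is a number at some level, counted from some zero. The convention comes ahead of the energy: the level is B3LYP-D3(BJ)/def2-SVP in the gas phase and the energies are given in electronic energy, unless something else is named; a barrier is counted from the separated molecules. All structures, the saddle point and the minima on both sides, were optimised at that level; every other level named below enters as single points on those geometries.

How high is the climb at the geometry's own level? The calculation finds a barrier of 6.2 kcal/mol in electronic energy above the separated molecules at B3LYP-D3(BJ)/def2-SVP in the gas phase. What lies on the far side? The ring closure comes with a -38.9 kcal/mol reaction energy in electronic energy between the separate, relaxed molecules of the two sides at B3LYP-D3(BJ)/def2-SVP in the gas phase.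

How much of that barrier rests on the dispersion term? Here at B3LYP-D3(BJ)/def2-SVP, in electronic energy, the D3(BJ) dispersion term lowers the barrier, counted from the separated molecules, by 7.6 kcal/mol. With the term left out, the same geometries give a barrier of 13.8 kcal/mol in electronic energy above the separated molecules at B3LYP/def2-SVP//B3LYP-D3(BJ)/def2-SVP in the gas phase.

What does another level say while the basis set stays as it is? On the same geometries comes a barrier of 10.2 kcal/mol in electronic energy above the separated molecules at ωB97X-D/def2-SVP//B3LYP-D3(BJ)/def2-SVP in the gas phase. Against the starting value, in electronic energy in the gas phase, the change from B3LYP-D3(BJ)/def2-SVP to ωB97X-D/def2-SVP//B3LYP-D3(BJ)/def2-SVP raises the barrier, counted from the separated molecules, by 4.0 kcal/mol.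

And with the other basis set on those geometries? The answer is a barrier of 14.6 kcal/mol in electronic energy above the separated molecules at ωB97X-D/def2-TZVP//B3LYP-D3(BJ)/def2-SVP in the gas phase. As for the shift, in electronic energy in the gas phase, the change from B3LYP-D3(BJ)/def2-SVP to ωB97X-D/def2-TZVP//B3LYP-D3(BJ)/def2-SVP raises the barrier, counted from the separated molecules, by 8.4 kcal/mol. The reaction energy belongs beside it: the single points on those geometries return a -39.8 kcal/mol reaction energy in electronic energy between the separate, relaxed molecules of the two sides at ωB97X-D/def2-TZVP//B3LYP-D3(BJ)/def2-SVP in the gas phase.

Two levels remain to be asked. One of them places the saddle point at a barrier of 14.9 kcal/mol in electronic energy above the separated molecules at M06-2X/def2-TZVP//B3LYP-D3(BJ)/def2-SVP in the gas phase. For this level, in electronic energy in the gas phase, the change from B3LYP-D3(BJ)/def2-SVP to M06-2X/def2-TZVP//B3LYP-D3(BJ)/def2-SVP raises the barrier, counted from the separated molecules, by 8.7 kcal/mol. The remaining level, on the same geometries, has a barrier of 9.8 kcal/mol in electronic energy above the separated molecules at PBE0-D3(BJ)/def2-TZVP//B3LYP-D3(BJ)/def2-SVP in the gas phase. Set against the geometry's own level, in electronic energy in the gas phase, the change from B3LYP-D3(BJ)/def2-SVP to PBE0-D3(BJ)/def2-TZVP//B3LYP-D3(BJ)/def2-SVP raises the barrier, counted from the separated molecules, by 3.5 kcal/mol.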